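`CO[C:1](=O)[C@:5]1(C)[CH:3]=[CH:7][C:6](C)=[CH:8]1`

C1-C8 has to form and C1-C5 has to break. Take the drawing as it stands: `CO[C:1](=O)[C@:5]1(C)[CH:3]=[CH:7][C:6](C)=[CH:8]1>>CO[C:1](=O)[C@@H:8]1[C:5](C)=[CH:3][CH:7]=[C:6]1C`. The reactant has a five-membered ring of carbons, C5, C3, C7, C6 and C8. C5 is the one ring atom with four carbon neighbours: it carries a methyl group and the ester group, and it is joined to C3 and C8. C1 is the carbonyl carbon of that ester group. C6 carries the second methyl group. The ring double bonds are drawn at C3-C7 and C8-C6. In the product C1 sits on C8, which also carries a hydrogen, and the double bonds are drawn at C5-C3 and C6-C7. C5 and C8 are ring neighbours, so C1 has to travel from one ring atom to the next.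

As drawn, from left to right, this step is a [1,5]-sigmatropic shift of an acyl group around a cyclopentadiene ring.

The drawing names atoms; heights and timing have to come from the calculation. The setting, unless another is named: electronic energy, B3LYP-D3(BJ)/def2-SVP, the gas phase, with a barrier measured from the minimum at the reactant end of the path. By bond order is meant the Wiberg bond order in the IAO basis.

The atoms to watch are C1, C5 and C8. Where do they stand on the way up? At 26% of the stretch of the path in which the bonds change, the electronic energy at B3LYP-D3(BJ)/def2-SVP in the gas phase is 17.5 kcal/mol above the minimum at the reactant end of the path, with C1-C8 at 2.07 Å (bond order 0.14), C1-C5 at 1.62 Å (0.81).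

Where is the top of the climb? The transition state comes at 51% of the stretch of the path in which the bonds change. What do C1-C8 and C1-C5 look like at that place? At 51% of the stretch of the path in which the bonds change, the electronic energy at B3LYP-D3(BJ)/def2-SVP in the gas phase is 28.3 kcal/mol above the minimum at the reactant end of the path, with C1-C8 at 1.82 Å (bond order 0.47), C1-C5 at 1.82 Å (0.48). How high is that top? The calculation finds a barrier that comes to 28.3 kcal/mol in electronic energy above the minimum at the reactant end of the path at B3LYP-D3(BJ)/def2-SVP in the gas phase, and beside it stands a barrier that comes to 31.1 kcal/mol in electronic energy above the minimum at the reactant end of the path at ωB97M-V/def2-TZVP//B3LYP-D3(BJ)/def2-SVP in the gas phase.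

Do C1-C8 and C1-C5 change one after the other? Along the path C1-C8 and C1-C5 change together. The path has a single stage. And at the transition state itself, is either bond in front? At the transition state, C1-C8 and C1-C5 are about equally far along. Does either bond reach its midpoint sooner? C1-C8 is half changed at 52% of the stretch of the path in which the bonds change, and C1-C5 is half changed at 53% of that stretch. Is the transition state early or late? Early or late is judged here by the bond orders: on average the two forming and breaking bonds have come 49% of their way at the transition state (early under 40%, late over 60%), which makes it central; the place on the way, in per cent of the stretch, is a second measure.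

Back to C5, the atom that C1 has to leave. What remains of C1-C5 at a point past the top? At 96% of the stretch of the path in which the bonds change, the electronic energy at B3LYP-D3(BJ)/def2-SVP in the gas phase is 8.1 kcal/mol above the minimum at the reactant end of the path, with C1-C8 at 1.55 Å (bond order 0.89), C1-C5 at 2.20 Å (0.07). From the point at 96% of that stretch the energy has 12.1 kcal/mol yet to fall to the minimum at the product end of the path. The step as a whole carries a reaction energy that comes to -4.0 kcal/mol in electronic energy between the minima at the two ends of the path at B3LYP-D3(BJ)/def2-SVP in the gas phase.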